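`[c:1]1([cH:7]ccc[c:8]1C[OH:6])-[c:4]1[n:2]ccc2[c:5]1[cH:9]c(C(C)(O)C)[nH]2`

Start with the groups flanking the bond C4-C1, the bond that turns in this molecule: `[c:1]1([cH:7]ccc[c:8]1C[OH:6])-[c:4]1[n:2]ccc2[c:5]1[cH:9]c(C(C)(O)C)[nH]2`. On one side you have a pyridine ring fused to a pyrrole ring; C4 lies between N2 and C5, and C5 is shared by both rings. On the other side you have a benzene ring, where C1 lies between C7 and C8. Further out, the pyrrole ring carries a carbon with a hydroxyl group and a pair of methyl groups, attached beside the ring nitrogen that bears a hydrogen. Of the four atoms beside the axis, C8 bears a methylene carbon, C7 bears a hydrogen, C5 belongs to a fused ring and N2 is bare. The neural network potential OrbMol v2 gave both energies and geometries.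

Now put your questions to the drawing. What sort of motion do you have here? The motion is a biaryl-type turn through the plane. And which atoms must pass each other? Going through the plane brings C5 past C7 and N2 past C8. Keep your eye on three hydrogens: H9 on the pyrrole carbon bonded to C5, H7 on C7, and H6 on the hydroxyl oxygen of the methylene group at C8.

How far does one ring swing against the other? The twist of one ring against the other is about 50° at the outset, 1° at the top and about 45° at the finish. The torsion C5-C4-C1-C8 measures 179° at the top. Does the turning bond stretch on the way? At the top C4-C1 comes to 1.50 Å; it is 1.49 Å at the outset and 1.49 Å at the finish. Does the angle at C4 open? At the top the angle C5-C4-C1 comes to 125°; it is 121° at the outset and 121° at the finish. Which contacts appear along the edges? At the top, where C5 meets C7, H9···H7 is down to 1.76 Å. On the edge where N2 faces C8, the closest contact at the top is N2···H6 at 1.97 Å. The potential mimics ωB97M-V with def2-TZVPD.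

What, then, does the whole passage cost you? The scale is gas-phase electronic energy, from the first minimum. Starting from the outset, the molecule climbs a barrier of 8.0 kcal/mol. The path began from one initial conformer. Starting from the finish, it faces a return barrier of 4.5 kcal/mol. The second minimum sits 3.5 kcal/mol above the first. The passage with C5 facing C8 was not computed.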